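`N[c:1]1[cH:3][c:5](N)[nH][cH:4]1`

Start from the drawing, a diaminopyrrole: an amino group stands on C5 and another on C1, C3 and C4 each carry a hydrogen, and the ring nitrogen, with its own hydrogen, links C4 and C5. The step as drawn is `N[c:1]1[cH:3][c:5](N)[nH][cH:4]1>>N[C:1]1=[CH:3][C@@:5]2(N)N[C@@H:4]12`. The class of this step gathers steps that start from one molecule, drawn from two public data sets and recomputed at one level, in each of which, as here, a carbon-carbon bond forms, an aromatic carbon-carbon bond becomes a double bond, two aromatic carbon-carbon bonds become single bonds and two aromatic carbon-nitrogen bonds become single bonds. In the steps of one class the same bonds change and the same ones share an atom; the members have at most 9 non-hydrogen atoms. C5-C4 forms across the ring, between the two carbons flanking the nitrogen: the amino-bearing C5 is one end of the new bond and the hydrogen-bearing C4 is the other. C5-C3 drops to a single bond, C1-C4 drops to a single bond, and C1-C3 rises to a double bond. The amino group on C1 stands on one end of that double bond, and the hydrogen of C3 stands on the other. The product is a fused bicycle: a three-membered ring of C4, C5 and the nitrogen and a four-membered ring of C1, C3, C5 and C4 share the new bond, and the four-membered ring holds the double bond. C5 now bears its amino group, the nitrogen, C3 and C4, with no hydrogen on it; C4 bears its hydrogen, the nitrogen, C1 and C5. Both are stereocentres as drawn. In this class one molecule passes through the saddle point; its barriers here are measured from the minimum at the reactant end of the path, at B3LYP-D3(BJ)/def2-SVP, on that level's own geometries and harmonic frequencies, the gas ideal at 1 atm, 298.15 K. The Gibbs free energy of activation is the electronic barrier plus the changes in zero-point energy and thermal enthalpy, plus the entropy term, which is minus the temperature times the change in entropy. This step's barrier is 83.7 kcal/mol in electronic energy and 82.0 kcal/mol in free energy: a correction of -1.7 kcal/mol. Among 58 steps of this class the correction runs from -2.8 kcal/mol to -0.9 kcal/mol in four cases of five, with -1.8 kcal/mol as its median; the step told here lies inside that range. The rule to carry over: electronic barrier less 1.8 kcal/mol gives the barrier in free energy, within 1.0 kcal/mol for at least four in five counted steps. Checked on this step itself: 81.9 kcal/mol from the rule, 82.0 kcal/mol from the calculation, a distance of 0.1 kcal/mol, inside the margin.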